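`CC[c:3]1[n:6][s:1][c:7](=O)[o:4]1>>CC[C:3]#[N+:6][S-:1].O=[C:7]=[O:4]`

`O=[c:7]1[o:4][c:3](-c2ccccc2Cl)[n:6][s:1]1>>O=[C:7]=[O:4].Clc1ccccc1[C:3]#[N+:6][S-:1]`

Taken from left to right as drawn, the one reaction is a loss of carbon dioxide from a 1,3,4-oxathiazol-2-one to a nitrile sulfide and so is the other.

Only one thing differs between the two structures: the group on C3, ethyl in the ethyl member and 2-chlorophenyl in the 2-chlorophenyl member. Each left-hand side is one molecule, a five-membered ring carrying a carbonyl oxygen. Walking round the ring: S1, N6, C3, O4, C7, then back to S1, with the carbonyl oxygen on C7. Each right-hand side is two molecules. One is carbon dioxide, made up of C7, O4 and the carbonyl oxygen. The other is the nitrile sulfide, an open chain of C3, N6 and S1, with a formal plus on N6 and a formal minus on S1. The bond changes are the same for both members. C3-O4 and S1-C7 break; both are ring bonds. New on the right-hand side are C3-N6 drawn as a triple bond and C7-O4 drawn as a double bond, each between atoms already bonded in the ring. The changed group sits directly on C3, an atom whose bonds change, on both sides: in the ring on the carbon between N6 and O4, in the nitrile sulfide on the chain end next to N6. In the 2-chlorophenyl member the chlorine is further off, on the benzene ring carbon next to the one bonded to C3.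

Reaction energies are ranked with their signs, the more negative being the lower, and not ranked at 1.0 kcal/mol or less apart; structures are not part of the comparison: reactants and products are those of B3LYP-D3(BJ)/def2-SVP, and so are the harmonic frequencies; the four reaction energies are computed at B3LYP-D3(BJ)/def2-SVP for the gas phase; right-hand side less left-hand side, taken between the separate, relaxed molecules of the two sides: that is either member's reaction energy; the zero-point-corrected energy of a molecule is its electronic energy together with what its harmonic vibrations hold at absolute zero.

The ethyl member has a reaction energy of 15.4 kcal/mol in electronic energy, the 2-chlorophenyl member one of 10.4 kcal/mol: a difference of 5.0 kcal/mol, and the 2-chlorophenyl member lies lower.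

For the reaction energy in the zero-point-corrected energy the calculation returns 12.7 kcal/mol for the ethyl member and 8.0 kcal/mol for the 2-chlorophenyl member; the difference comes to 4.7 kcal/mol, and the lower value belongs to the 2-chlorophenyl member.

Run the 2-chlorophenyl member's reaction forwards and the ethyl member's backwards, on paper: the energy of that exchange is the 2-chlorophenyl member's reaction energy less the ethyl member's.

The shifts from electronic energy to the zero-point-corrected energy are -2.7 kcal/mol (the ethyl member) and -2.4 kcal/mol (the 2-chlorophenyl member); the difference between the two changes by 0.3 kcal/mol, from -5.0 kcal/mol to -4.7 kcal/mol.

The count for this class covers 189 pairs built from 157 reactions: the median shift of a reaction energy is 2.5 kcal/mol in size, the median change of a difference 0.1 kcal/mol; eight in ten differences change by 0.1 kcal/mol or less; ranking is possible in electronic energy for 50 pairs: in the zero-point-corrected energy the ranking comes out the same in 48, opposite in none, too close to call in 2; that count includes this pair.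

On a further pair from this class, no correction is applied: the difference in electronic energy is taken over in the zero-point-corrected energy, and eight times out of ten that misses by 0.1 kcal/mol or less; in 48 of the 50 ranked pairs the lower member stays the same; for a single reaction energy the median shift is 2.5 kcal/mol, two times the difference's 0.1 kcal/mol or more; what is measured is the change of the kind of energy, not the error of the harmonic treatment.

In this pair the difference changes by 0.3 kcal/mol, outside the rule's 0.1 kcal/mol; the 2-chlorophenyl member stays the lower member, in electronic energy and in the zero-point-corrected energy.

How often such an estimate holds was counted on some computed cases of the class; for further cases it may hold less often.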